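`CC[N+:2](=[CH2:7])[O-:4].N#CC[CH:9]=[CH2:3]>>CC[N:2]1[CH2:7][C@@H:9](CC#N)[CH2:3][O:4]1`

`COC(=O)C[N+:2](=[CH2:7])[O-:4].N#CC[CH:9]=[CH2:3]>>COC(=O)C[N:2]1[CH2:7][C@@H:9](CC#N)[CH2:3][O:4]1`

Read from left to right, both reactions drawn here are of one class: each is a 1,3-dipolar cycloaddition of a nitrone to an alkene.

The ethyl member and the (methoxycarbonyl)methyl member differ at one place: the group on N2. That group is an ethyl group in the ethyl member and a (methoxycarbonyl)methyl group in the (methoxycarbonyl)methyl member, where the methylene bound to N2 carries a methyl ester in place of the terminal methyl of ethyl. Everything else in the drawings is shared. Each nitrone has the chain C7, N2, O4: C7 is a methylene end doubly bonded to N2, which bears the formal positive charge, and O4 is singly bonded to N2 and bears the formal negative charge. The alkene partner is the same molecule in both reactions: C9 is doubly bonded to the terminal methylene C3 and carries a cyanomethyl group. In both reactions C7-C9 forms and O4-C3 forms. C7-N2 drops to a single bond, C9-C3 drops to a single bond, and no bond breaks. The changed group sits on N2, which takes part in neither new bond and stands next to C7 and O4, the two nitrone atoms that do. Each product is a neutral ring of five atoms in the order N2, C7, C9, C3, O4, with the cyanomethyl group on C9 and the varied group on N2.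

For either member a barrier is the height above the separated molecules; the numbers compared are electronic energies in the gas phase; one set of geometries, from B3LYP-D3(BJ)/def2-SVP, serves both levels; two barriers that lie 1.0 kcal/mol or less apart count as too close to call. Each member's transition state is the exo one; the endo paths are not compared here. At M06-2X/def2-TZVP, the ethyl member has a barrier of 13.6 kcal/mol and the (methoxycarbonyl)methyl member one of 12.0 kcal/mol; the (methoxycarbonyl)methyl member's is the lower by 1.6 kcal/mol. The barriers at ωB97M-V/def2-TZVP are 13.1 kcal/mol for the ethyl member and 11.5 kcal/mol for the (methoxycarbonyl)methyl member; the gap is 1.6 kcal/mol, and the lower barrier is the (methoxycarbonyl)methyl member's. From M06-2X/def2-TZVP to ωB97M-V/def2-TZVP the ethyl member's barrier moves by -0.5 kcal/mol and the (methoxycarbonyl)methyl member's by -0.5 kcal/mol; the gap, the (methoxycarbonyl)methyl member's barrier less the ethyl member's, stays at -1.6 kcal/mol: no move, to the tenth. Across 268 counted pairs of 330 reactions in this class, the median size of a barrier's move is 0.7 kcal/mol, that of a gap's move 0.2 kcal/mol; 0.5 kcal/mol or less holds for eight of ten gaps; counted over the 170 pairs whose gap is called at M06-2X/def2-TZVP: the same order at ωB97M-V/def2-TZVP in 159, the other order in none, too close to call in 11; this pair is one of those counted. As for a further pair of this class, the gap at ωB97M-V/def2-TZVP is usually found within 0.5 kcal/mol of the gap at M06-2X/def2-TZVP; a barrier by itself moves by 0.7 kcal/mol in the median, at least twice as far as a gap (0.2 kcal/mol); these numbers leave aside how near either level comes to the truth. Here the gap moves by 0.0 kcal/mol and so lies within the 0.5 kcal/mol that eight of ten keep; the order of the two holds, with the (methoxycarbonyl)methyl member the lower at M06-2X/def2-TZVP as at ωB97M-V/def2-TZVP.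

How often such an estimate holds was counted on some computed cases of the class; for further cases it may hold less often.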